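`CC(C)(c1cccc(F)c1)[CH:8]=[O+:1][BH3-:5]`

A: C8 carries one hydrogen and a quaternary carbon, and that carbon bears two methyl groups and a fluorine-substituted benzene ring. O1 joins C8 to B5, and B5 carries three hydrogens, H5 among them. O1 is drawn with a positive formal charge and B5 with a negative one. The step as drawn is `CC(C)(c1cccc(F)c1)[CH:8]=[O+:1][BH3-:5]>>CC(C)(c1cccc(F)c1)[CH2:8][O:1][BH2:5]`.

B: Which bonds have to change?

A: H5-C8 forms and B5-H5 breaks, and C8-O1 drops to a single bond. On the product side, O1 and B5 carry no formal charge. The step drawn here, read from left to right, is a hydride shift from boron to carbon in the Lewis adduct of a borane and a carbonyl compound.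

B: How shall we say how far a bond has come?

A: By bond order is meant the Wiberg bond order in the IAO basis, by charge the IAO charge, at B3LYP-D3(BJ)/def2-SVP.

B: And what should one expect from the structures alone?

A: The forecaster reasoned that boron on O1 would leave C8 polarised and electrophilic. It reasoned that the step would run strongly downhill. It expected B5-H5 to be stretched moderately at the saddle point, with H5-C8 still long. It expected the breaking bond to have come further than the forming bond. It expected a low barrier above the adduct.

B: Now the saddle point. How long are those two bonds there?

A: The optimised structure has lengths of 2.08 Å for H5-C8 and 1.24 Å for B5-H5 at the transition state.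

B: And at the ends of the path?

A: The path opens with a B5-H5 distance of 1.22 Å at the reactant end of the path and ends with an H5-C8 distance of 1.10 Å at the product end of the path.

B: Take H5-C8.

A: The blind forecast of 1.50 Å for H5-C8 at the transition state was 0.58 Å too short.

B: Then B5-H5.

A: The forecast of 1.33 Å for B5-H5 was 0.09 Å too long, which counts as a hit.

B: How far has each bond come in bond order?

A: H5-C8 has made 4% of its change in bond order, and B5-H5 has made 10% of its change in bond order.

B: And the sequence of the two?

A: The blind forecast that B5-H5 would be further along than H5-C8 at the transition state has the numbers leaning in its favour: they put B5-H5 ahead, though not by enough on every measure for a firm call.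

B: Where on the path does that put the saddle point?

A: The saddle point is early, and the two forming and breaking bonds have made 7% of their change in bond order on average at the transition state. The path runs in one stage.

B: What moves in the imaginary mode?

A: The saddle point has a single imaginary frequency of 238i cm-1, and H5-C8 makes up 99% of the stretching of the two forming and breaking bonds in the imaginary mode.

B: What of C8-O1 and B5-O1 at that point?

A: The optimised structure has C8-O1 with a bond order of 1.51 at the transition state and B5-O1 with a bond order of 0.55.

B: How high is the barrier, then?

A: Energies are given in electronic energy at PBE0-D3(BJ)/def2-TZVP//B3LYP-D3(BJ)/def2-SVP in the gas phase, unless something else is named, and a barrier is counted from the minimum at the reactant end of the path. The calculation gives a 13.2 kcal/mol barrier in electronic energy above the minimum at the reactant end of the path at PBE0-D3(BJ)/def2-TZVP//B3LYP-D3(BJ)/def2-SVP in the gas phase. The blind forecast of 9.0 kcal/mol for the barrier in electronic energy above the minimum at the reactant end of the path at PBE0-D3(BJ)/def2-TZVP//B3LYP-D3(BJ)/def2-SVP in the gas phase was 4.2 kcal/mol too low.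

B: Where does the step end?

A: The path closes at a reaction energy of -35.7 kcal/mol in electronic energy between the minima at the two ends of the path at PBE0-D3(BJ)/def2-TZVP//B3LYP-D3(BJ)/def2-SVP in the gas phase.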